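As drawn, the step is `C[C:8]#[N+:6][O-:2].C[C:4](C(F)F)=[O:7]>>C[C:8]1=[N:6][O:2][C@@:4](C)(C(F)F)[O:7]1`. On the left stand two molecules. One has C8, which carries a methyl group and is joined by a triple bond to N6; N6 bears a positive formal charge and is bound to O2, which bears a negative one. The other has C4, which carries a methyl group and a difluoromethyl group and is joined by a double bond to O7. On the right stands one molecule with a ring of five atoms and no formal charge.

The step drawn here, read from left to right, is a 1,3-dipolar cycloaddition of a nitrile oxide to a carbonyl group.

Setting the two sides against each other gives the bonds to watch. Two bonds form, C8-O7 and O2-C4, and each links an atom of one molecule to an atom of the other. The ring runs C8, N6, O2, C4, O7 and back to C8. O7-C4 drops to a single bond. C8-N6 is drawn triple on the left and double on the right. N6 and O2 stay bound to each other. The methyl group on C8 and both groups on C4 take no part in the drawn bond changes. On the right, C4 bears four different groups: the methyl group, the difluoromethyl group, O2 and O7.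

The drawings leave open how the path runs between these two sides. The level is B3LYP-D3(BJ)/def2-SVP in the gas phase, the energies are given in electronic energy and a barrier is counted from the complex of the two partners, unless something else is named. By bond order is meant the Wiberg bond order in the IAO basis, by charge the IAO charge. The path runs in one stage.

What lengths and bond orders do C8-O7 and O2-C4 show on the way up? Once 24% of the stretch of the path in which the bonds change lies behind, the electronic energy at B3LYP-D3(BJ)/def2-SVP in the gas phase has come to 12.7 kcal/mol above the complex of the two partners; C8-O7 measures 2.17 Å (bond order 0.13), O2-C4 measures 2.21 Å (0.18).

Where does the transition state lie? The transition state lies at 40% of the stretch of the path in which the bonds change.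

How far have the bond changes come there? Judged by how far the bond changes have come at the transition state, 29% on average (under 40% early, over 60% late), the transition state is early; the per cent of the stretch says where it lies on the way, which is another measure.

How high is this transition state? The calculation gives a 15.0 kcal/mol barrier in electronic energy above the complex of the two partners at B3LYP-D3(BJ)/def2-SVP in the gas phase. Right beside it stands a 15.3 kcal/mol barrier in electronic energy above the complex of the two partners at ωB97M-V/def2-TZVP//B3LYP-D3(BJ)/def2-SVP in the gas phase.

Beyond the transition state, what lengths and bond orders do C8-O7 and O2-C4 show? Once 51% of the stretch of the path in which the bonds change lies behind, the electronic energy at B3LYP-D3(BJ)/def2-SVP in the gas phase has come to 13.6 kcal/mol above the complex of the two partners; C8-O7 measures 1.88 Å (bond order 0.43), O2-C4 measures 1.99 Å (0.42). The path goes on beyond the point at 51% of that stretch: the energy there is still 41.6 kcal/mol above the minimum at the product end of the path. Between those two minima the calculation has a reaction energy of -28.0 kcal/mol in electronic energy between the minima at the two ends of the path at B3LYP-D3(BJ)/def2-SVP in the gas phase. On the same geometries the more reliable ωB97M-V/def2-TZVP gives this step a reaction energy of -36.3 kcal/mol.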